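A: The forecaster could see the drawn structures, the list of bonds that change, the method and the medium. It could see no number from the calculation. The reactant is `O=[CH:9][C:4](O)(O)[CH2:1][OH:8]`, and the products are `O[C:4](O)=[CH2:1]` and `O=[CH:9][OH:8]`.

B: What do the drawings alone say?

A: C9-O8 forms. C4-C9 breaks and C1-O8 breaks. C4-C1 gains double-bond character. The reacting atoms C1, C4, C9 and O8 form a ring of four atoms at the transition state, and no hydrogen changes its partner.

B: How did the forecaster reason toward a barrier?

A: The forecaster reasoned that so small a ring would give poor overlap. It thought that the hydroxyl oxygen would be a poor leaving group with nothing to assist it. The forecaster held that stretching the bond from C1 to that oxygen would be the main cost. It expected some relief from the push of the two hydroxyl groups on C4 and from the pull of the formyl carbon.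

B: And the look of the saddle point?

A: The forecaster assumed that the products would lie near the reactant in energy or somewhat above it. It therefore expected a balanced transition state, with oxygen transfer and carbon-carbon cleavage about equally advanced. Both C9-O8 and C4-C9 should then stand between bonded and separated.

B: Geometry, then. What does the calculation give?

A: The saddle point shows lengths of 1.60 Å for C9-O8 and 1.78 Å for C4-C9 and 2.00 Å for C1-O8 at the transition state.

B: Lengths are one gauge. What do bond orders mean here?

A: For that, the charges are IAO charges and the bond orders are of Wiberg's kind, in the IAO basis, at B3LYP-D3(BJ)/def2-SVP on the data set's geometries. The calculation gives a C9-O8 bond order of 0.67 at the transition state, a C4-C9 bond order of 0.58 and a C1-O8 bond order of 0.36. For the bond that remains in the enediol it gives a C4-C1 bond order of 1.20.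

B: How far has each bond come?

A: In shares of the change: C9-O8 has made 60% of its change in bond order, and C4-C9 has made 37% of its change in bond order. For the leaving oxygen, C1-O8 has made 64% of its change in bond order. Oxygen transfer thus runs ahead of carbon-carbon cleavage, whereas the forecaster expected the two to be about equally advanced. Over the set, on average the three forming and breaking bonds stand at 54% of their change in bond order, and the calculation gives a synchronicity of 0.84 at the transition state.

B: Now the energies. Under which convention?

A: Here what follows is electronic energy at B3LYP-D3/TZVP in the gas phase wherever nothing else is named, with each barrier counted from the reactant as the data set optimised it on its own. The energies are the RGD1 data set's own, at B3LYP-D3/TZVP; the set assigned the saddle point to this reaction with a trained classifier and reports no path followed from it at a DFT level; bond orders and charges are ours, at B3LYP-D3(BJ)/def2-SVP on the data set's geometries. The calculation gives a barrier of 60.9 kcal/mol in electronic energy at B3LYP-D3/TZVP in the gas phase (above the reactant as the data set optimised it on its own).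

B: And the two sides against each other?

A: The calculation gives a reaction energy of 11.4 kcal/mol in electronic energy at B3LYP-D3/TZVP in the gas phase (between the molecules of the two sides, each as the data set optimised it on its own). For the back reaction it gives a 49.6 kcal/mol reverse barrier in electronic energy at B3LYP-D3/TZVP in the gas phase (above the separate products, each as the data set optimised it on its own).

B: Then the verdicts, item by item. The height?

A: On the height, the blind forecast of 49.0 kcal/mol for the barrier in electronic energy at B3LYP-D3/TZVP in the gas phase (above the reactant as the data set optimised it on its own) came out 11.9 kcal/mol too low.

B: The position of the saddle point?

A: On that, the blind forecast that the transition state would be central holds: the saddle point is central.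

B: The forming bond?

A: For the new bond to oxygen, the blind forecast of 1.90 Å for C9-O8 at the transition state came out 0.30 Å too long.

B: And the carbon-carbon bond?

A: For that one, the forecast of 2.02 Å for C4-C9 came out 0.24 Å too long.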